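`C[CH:6]([CH3:5])[C@H:9](N)[CH:7]=O`

C5-C7 has to form, and C9-C7 and C6-C5 have to break, in the reaction `C[CH:6]([CH3:5])[C@H:9](N)[CH:7]=O>>C/[CH:6]=[CH:9]/N.O=[CH:7][CH3:5]`. In this step a carbon-carbon bond forms, two carbon-carbon bonds break and a carbon-carbon single bond becomes a double bond; the steps of its class, steps that start from one molecule, taken from two public data sets and computed anew, all share this pattern of bonds between the same elements. For the class it counts which bonds change and which of them share an atom, nothing else in the molecule; no member has more than 10 non-hydrogen atoms. The reactant `C[CH:6]([CH3:5])[C@H:9](N)[CH:7]=O` is an open-chain amino aldehyde. Its aldehyde carbon C7 carries a double bond to oxygen and one hydrogen, and it is bonded to C9. C9 is a stereocentre: it bears the amino group and one hydrogen and joins C7 to C6. C6 bears one hydrogen and two methyl groups, of which the labelled one has the carbon C5. The three atoms C7, C9 and C6 form a chain, and C5 hangs from its far end. In the same step, C6-C5 breaks, C5-C7 forms, C9-C7 breaks, and C9-C6 rises to a double bond. The methyl carbon C5 therefore changes partner, from C6 to the aldehyde carbon. At the saddle point the reacting atoms C5, C6, C9 and C7 form a ring of four atoms. One molecule gives two. The enamine `C/[CH:6]=[CH:9]/N` has the new double bond between C9, which now bears the amino group and one hydrogen, and C6, which bears a methyl group and one hydrogen; the amino and methyl groups are drawn trans. Acetaldehyde, `O=[CH:7][CH3:5]`, has the new bond from C7 to the methyl carbon C5.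
Both barriers count from the minimum at the reactant end of the path, at B3LYP-D3(BJ)/def2-SVP, with geometries and harmonic frequencies of that level, as an ideal gas at 298.15 K and 1 atm; in this class one molecule passes through the saddle point. To the electronic barrier are added the changes in zero-point energy and thermal enthalpy and the entropy term, which is minus the temperature times the change in entropy. The electronic barrier of this step, 86.2 kcal/mol, becomes 84.3 kcal/mol in free energy: the correction amounts to -1.9 kcal/mol. The class is counted over 406 steps: their median correction is -2.1 kcal/mol, and four in five of them fall between -3.5 kcal/mol and -1.0 kcal/mol; the step told here lies inside that range. To estimate a further step of this class, take 2.1 kcal/mol off its electronic barrier and expect to be within 1.4 kcal/mol, as for at least four in five counted steps. Here: 86.2 kcal/mol less 2.1 kcal/mol leaves 84.1 kcal/mol, against 84.3 kcal/mol computed: 0.2 kcal/mol apart, inside the margin.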